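Bonds to make in `O=[C:7]=[CH:5]Cl.CC(C)[C:8](C)=[C:1]=O>>CC(C)[C@@:8]1(C)[C:7](=O)[C@@H:5](Cl)[C:1]1=O`: C5-C1 and C7-C8, while C5-C7 and C8-C1 each drop to a single bond. The step drawn here, read from left to right, is a [2+2] cycloaddition of two ketenes to a cyclobutane-1,3-dione. Left side, two separate molecules. `O=[C:7]=[CH:5]Cl` is chloroketene: C7 is its ketene carbon, double-bonded to oxygen, and C5 is the other end of the ketene unit, carrying one chlorine and one hydrogen. `C[C:8](=[C:1]=O)C(C)C` is the other ketene, with C1 as its ketene carbon and C8 as the other end, carrying a methyl group and an isopropyl group. Note the pairing: each new bond joins the ketene carbon of one molecule to the substituted end of the other, C5 to C1 and C8 to C7. The two old carbon-carbon links stay on as ring bonds. Right side, one molecule: `CC(C)[C@:8]1(C)[C:1](=O)[C@H:5](Cl)[C:7]1=O`, a four-membered carbon ring in which two carbonyl carbons alternate with two substituted carbons. C7 and C1 are ring ketone carbons now. The drawing also assigns a configuration at C5 and at C8, the two ring carbons that carry substituents. Everything here is at B3LYP-D3(BJ)/def2-SVP in the gas phase, the geometries and harmonic frequencies too; the class is one in which two molecules become one; both reaction energies are taken between the separate, relaxed molecules of the two sides, the reactant side's energy being taken off the product side's; each species counts as an ideal gas at 1 atm, 298.15 K. In electronic energy the reaction energy is -35.1 kcal/mol, in free energy -18.2 kcal/mol: this step's correction comes to +16.9 kcal/mol. +14.3 kcal/mol is the entropy term by itself: two freely moving molecules have become one, which trades translation and rotation for vibration; zero-point energy and thermal enthalpy make up the other +2.6 kcal/mol of the correction. Leaving the class aside and counting all 22,021 computed steps in which two molecules become one, none larger than 28 non-hydrogen atoms, the corrections have their median at +18.1 kcal/mol; +16.1 kcal/mol to +19.7 kcal/mol holds four in five; for a step whose class is not counted, that gives: electronic reaction energy plus 18.1 kcal/mol, margin 2.0 kcal/mol. That margin comes from the classes counted, most of them cycloadditions, and does not hold for every class: many steps that join two molecules add only about 15 kcal/mol. +16.6 kcal/mol is the median correction of 52 counted steps of this one class; four in five of them lie from +15.8 kcal/mol to +17.3 kcal/mol; this step's own correction lies inside that range. On a further step of the class the estimate of the reaction energy in free energy is its electronic reaction energy plus 16.6 kcal/mol, give or take 0.8 kcal/mol, that range's farthest reach from its median; the two margins come from how far the corrections scatter; the error of the level itself is in neither. Worked on this step, the rule by the count of molecules gives -17.0 kcal/mol; computed: -18.2 kcal/mol; 1.2 kcal/mol apart, inside the count's margin of 2.0 kcal/mol. By the class's median, -35.1 kcal/mol plus 16.6 kcal/mol, the estimate for this step is -18.5 kcal/mol: a gap of 0.3 kcal/mol to the computed -18.2 kcal/mol, inside the class's margin of 0.8 kcal/mol; here the class's rule comes nearer.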